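Which bonds have to be made and broken here? Look at the reaction as drawn: `C[C:2](/[CH:4]=[N:6]/c1ccc(C(F)(F)F)cc1)=[N+:8]=[N-:1]>>C[c:2]1[cH:4][n:6](-c2ccc(C(F)(F)F)cc2)[n:1][n:8]1`. You make one new bond, N6-N1, and as drawn you break none. The new bond joins the terminal diazo nitrogen N1 to the imine nitrogen N6, and that closes a five-membered ring through C2, C4, N6, N1 and N8. Around that ring, N6-C4 and C2-N8 drop to single bonds and C4-C2 gains double-bond character. C2 carries the methyl group, and N6 carries the phenyl ring with its trifluoromethyl group. As drawn, from left to right, this step is a ring closure of an alpha-diazoimine to a 1,2,3-triazole.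

Now for the open questions. How high is the barrier to this closure, and how far does its number differ from level to level? The saddle point and the minima on both sides were optimised at B3LYP-D3(BJ)/def2-SVP, and every other level you meet today is a single point on those geometries. For everything that comes next, the level is B3LYP-D3(BJ)/def2-SVP in the gas phase and the energies are given in electronic energy, unless something else is named; a barrier is counted from the minimum at the reactant end of the path.

Take the shifts before the barriers. Start with the two levels that share a basis set. Going from B3LYP-D3(BJ)/def2-SVP to B3LYP/6-31G(d)//B3LYP-D3(BJ)/def2-SVP, in electronic energy in the gas phase, moves the barrier, counted from the minimum at the reactant end of the path, by 0.4 kcal/mol, which counts as about the same. What does the second of that pair do? Going from B3LYP-D3(BJ)/def2-SVP to B3LYP-D3(BJ)/6-31G(d)//B3LYP-D3(BJ)/def2-SVP, in electronic energy in the gas phase, moves the barrier, counted from the minimum at the reactant end of the path, by 0.3 kcal/mol, which counts as about the same. Now you change both the functional and the basis set. Going from B3LYP-D3(BJ)/def2-SVP to M06-2X/def2-TZVP//B3LYP-D3(BJ)/def2-SVP, in electronic energy in the gas phase, raises the barrier, counted from the minimum at the reactant end of the path, by 4.5 kcal/mol. And the remaining level? Going from B3LYP-D3(BJ)/def2-SVP to ωB97X-D/def2-TZVP//B3LYP-D3(BJ)/def2-SVP, in electronic energy in the gas phase, raises the barrier, counted from the minimum at the reactant end of the path, by 2.8 kcal/mol.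

So what are the barriers themselves? Here they are for this one saddle point, in the same order of levels: with the saddle point and the minima on both sides kept as optimised at B3LYP-D3(BJ)/def2-SVP, the barrier in electronic energy above the minimum at the reactant end of the path in the gas phase comes to 6.9 kcal/mol at B3LYP-D3(BJ)/def2-SVP, 7.2 kcal/mol at B3LYP/6-31G(d), 6.6 kcal/mol at B3LYP-D3(BJ)/6-31G(d), 11.3 kcal/mol at M06-2X/def2-TZVP and 9.7 kcal/mol at ωB97X-D/def2-TZVP.

Now look at the two ends of the path, the open-chain `CC(/C=N/c1ccc(C(F)(F)F)cc1)=[N+]=[N-]` and the ring `Cc1cn(-c2ccc(C(F)(F)F)cc2)nn1`. How far apart do they lie? The calculation finds a reaction energy of -19.8 kcal/mol in electronic energy between the minima at the two ends of the path at B3LYP-D3(BJ)/def2-SVP in the gas phase. Next comes a reaction energy of -19.5 kcal/mol in electronic energy between the minima at the two ends of the path at B3LYP/6-31G(d)//B3LYP-D3(BJ)/def2-SVP in the gas phase, and beside it stands a reaction energy of -20.4 kcal/mol in electronic energy between the minima at the two ends of the path at B3LYP-D3(BJ)/6-31G(d)//B3LYP-D3(BJ)/def2-SVP in the gas phase. Then you have a reaction energy of -22.2 kcal/mol in electronic energy between the minima at the two ends of the path at M06-2X/def2-TZVP//B3LYP-D3(BJ)/def2-SVP in the gas phase. The list closes with a reaction energy of -23.4 kcal/mol in electronic energy between the minima at the two ends of the path at ωB97X-D/def2-TZVP//B3LYP-D3(BJ)/def2-SVP in the gas phase.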